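`COC(=O)[C:7]1=[C:1](c2c(F)c(F)c(F)c(F)c2F)[N:6](C)[C:9](=[O:10])[C:8]1=[O:4]`

A methyl group on N6, a pentafluorophenyl group on C1 and an ester group on C7 stand around the reacting atoms in `COC(=O)[C:7]1=[C:1](c2c(F)c(F)c(F)c(F)c2F)[N:6](C)[C:9](=[O:10])[C:8]1=[O:4]>>COC(=O)[C:7](/[C:1](c1c(F)c(F)c(F)c(F)c1F)=[N:6]/C)=[C:8]=[O:4].[C-:9]#[O+:10]`. As drawn, from left to right, this step is a loss of carbon monoxide from a pyrrole-2,3-dione to an imidoylketene.

What is the reactant? It is a five-membered ring of C7, C1, N6, C9 and C8, with a double bond between C7 and C1. C8 and C9 are neighbouring ring carbonyl carbons: C8 bears O4, C9 bears O10, and C9 is the one bonded to N6.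

Which bonds break? Two do, N6-C9 and C9-C8. Both belong to C9, and with them C9 is cut out of the ring and leaves with O10 as the small product. C9-O10, a double bond in the reactant, is drawn as a triple bond in that product.

What becomes of the other four ring atoms? They make an open chain running N6, C1, C7, C8. N6-C1 rises to a double bond. C7-C1 drops to a single bond. C8-C7 rises to a double bond.

What stands at the ends of that chain? At one end is the methyl-bearing N6, doubly bonded to C1. At the other end is the ketene unit, where C8 is bonded to just two atoms, C7 and O4, with a double bond to each. C7 lies between the two units and bears the ester group.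

Barriers are told in electronic energy, at B3LYP-D3(BJ)/def2-SVP; nothing was optimised in a solvent model: the gas-phase geometries are kept, and the energy in such a model is computed on them as they are; as its zero a barrier has the reactant at its lowest located minimum.

This step's barrier stands at 49.3 kcal/mol in a conductor-like polarizable continuum model of acetonitrile and at 51.0 kcal/mol in the SMD (solvation model based on density) continuum model of acetonitrile, and the shift is +1.7 kcal/mol.

Among the steps counted for the class, 245 in all, the same change of model shifts the barrier by +1.6 kcal/mol in the median, and by +1.3 kcal/mol to +1.9 kcal/mol in eight of ten; this step is one of the counted; it lies within that span.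

As for a further step of this class, add 1.6 kcal/mol to its barrier in the conductor-like model of acetonitrile to estimate the one in the SMD model of acetonitrile; the margin that goes with the estimate is 0.3 kcal/mol, the span's greatest distance from the median; the margin is on the shift alone, not on how true either model is.

On the present step 49.3 kcal/mol plus 1.6 kcal/mol comes out at 50.9 kcal/mol, while the SMD model of acetonitrile gives 51.0 kcal/mol; the gap, 0.1 kcal/mol, lies inside the margin; the barrier in the conductor-like model of acetonitrile, left as it is, lies 1.7 kcal/mol from the value computed in the SMD model of acetonitrile.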